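Here is the step as drawn: `CCC(=O)[C@H:3]([CH:9]=[CH2:7])[O:4][C:5](N(C)C)=[CH2:1]>>CCC(=O)/[CH:3]=[CH:9]\[CH2:7][CH2:1][C:5](N(C)C)=[O:4]`

Look at C3 to begin with. It carries the ethyl ketone group, the vinyl group made of C9 and C7, and the oxygen O4. O4 is joined to C5, and C5 carries the dimethylamino group and the methylene end C1. The two carbon-carbon double bonds, C1-C5 and C9-C7, stand at the two ends of a chain of six atoms, with O4 and C3 in the middle of it. Reading across the arrow, the two ends of that chain are joined: C1-C7 forms, and O4-C3 breaks. C5-O4 rises to a double bond, and C5 ends up as the carbonyl carbon of a dimethylamide group. C3-C9 rises to a double bond, and the ketone group stays on C3. C1-C5 drops to a single bond, and C9-C7 drops to a single bond.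

The step drawn here, read from left to right, is a Claisen-type [3,3]-sigmatropic rearrangement of an allyl vinyl or allyl aryl ether, sulfide or amine.

In the calculation the saddle point and the minima on both sides were optimised at B3LYP-D3(BJ)/def2-SVP in the gas phase, and each other level here is a single point on those geometries. At that saddle point the reacting atoms form a ring of six atoms, in the chair shape, and the ketone group on C3 is s-cis: its oxygen lies on the same side of its bond to C3 as the forming double bond C3-C9.

A chemist planning around this ether has three questions. How high is the barrier for this step? What does each of the other levels do to that number? What is the reaction energy at each level?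

Unless something else is named, an energy here is an electronic energy at B3LYP-D3(BJ)/def2-SVP in the gas phase and a barrier is counted from the reactant at its lowest located minimum.

The first level to take differs from the geometry's own in its basis set. Set against B3LYP-D3(BJ)/def2-SVP, B3LYP-D3(BJ)/6-31G(d)//B3LYP-D3(BJ)/def2-SVP lowers the barrier, counted from the reactant at its lowest located minimum, by 1.6 kcal/mol; both barriers are in electronic energy in the gas phase. The next level keeps the basis set of the geometry's own level and has another functional. Set against B3LYP-D3(BJ)/def2-SVP, PBE0-D3(BJ)/def2-SVP//B3LYP-D3(BJ)/def2-SVP raises the barrier, counted from the reactant at its lowest located minimum, by 3.5 kcal/mol; both barriers are in electronic energy in the gas phase. The remaining level differs in both functional and basis set. Set against B3LYP-D3(BJ)/def2-SVP, M06-2X/6-311+G(d,p)//B3LYP-D3(BJ)/def2-SVP raises the barrier, counted from the reactant at its lowest located minimum, by 7.5 kcal/mol; both barriers are in electronic energy in the gas phase.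

Now the barriers themselves, in the same order of levels. On its way to the amide, the ether has to pass a barrier of 21.8 kcal/mol in electronic energy above the reactant at its lowest located minimum at B3LYP-D3(BJ)/def2-SVP in the gas phase. Next in the order stands a barrier of 20.2 kcal/mol in electronic energy above the reactant at its lowest located minimum at B3LYP-D3(BJ)/6-31G(d)//B3LYP-D3(BJ)/def2-SVP in the gas phase. Then comes a barrier of 25.3 kcal/mol in electronic energy above the reactant at its lowest located minimum at PBE0-D3(BJ)/def2-SVP//B3LYP-D3(BJ)/def2-SVP in the gas phase. The order closes with a barrier of 29.3 kcal/mol in electronic energy above the reactant at its lowest located minimum at M06-2X/6-311+G(d,p)//B3LYP-D3(BJ)/def2-SVP in the gas phase.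

That leaves the energy of the whole change, from the ether with its two carbon-carbon double bonds to the amide with its ketone group on the new double bond. The step from end to end shows a reaction energy of -37.3 kcal/mol in electronic energy between the reactant and the product, each at its lowest located minimum at B3LYP-D3(BJ)/def2-SVP in the gas phase. Next in the order stands a reaction energy of -38.3 kcal/mol in electronic energy between the reactant and the product, each at its lowest located minimum at B3LYP-D3(BJ)/6-31G(d)//B3LYP-D3(BJ)/def2-SVP in the gas phase. Then comes a reaction energy of -38.7 kcal/mol in electronic energy between the reactant and the product, each at its lowest located minimum at PBE0-D3(BJ)/def2-SVP//B3LYP-D3(BJ)/def2-SVP in the gas phase. The order closes with a reaction energy of -33.8 kcal/mol in electronic energy between the reactant and the product, each at its lowest located minimum at M06-2X/6-311+G(d,p)//B3LYP-D3(BJ)/def2-SVP in the gas phase.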